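I start where the forecaster started, with the drawn structures alone. The ketone is `[CH3:9][CH2:1][C:6](C)(C)[C:4](C)=[O:3]`. The products are `[CH2:9]=[CH2:1]` and the enol `C[C:6](C)=[C:4](C)[OH:3]`. I fix the atoms before anything else. O3 is the carbonyl oxygen on C4. C6 is the quaternary carbon next to it. C1 and C9 are the ethyl chain on C6, and H9 sits on C9. The reacting atoms close a ring of six at the transition state. O3-H9 forms. H9-C9 breaks. C6-C1 breaks. That much is given.

Now the forecaster's reasoning. The forecaster pictured a hydrogen shift through the ring coupled with the cleavage of a carbon-carbon bond in the same event. It reasoned that no charge would build up, so the cost should be that of breaking two strong sigma bonds. The forecaster judged the step to be endothermic, so the transition state should be displaced toward the products. It expected the hydrogen to have passed the midpoint, nearer the oxygen than the carbon it leaves. The forecaster thought that the two methyl groups on C6 would help a little through a well substituted enol double bond. Still, the forecaster argued that such cleavages of ketones should be among the demanding thermal processes, and that the barrier should be set accordingly.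

I turn to the calculation, geometry to begin with. The hydrogen is what I ask about now. The optimised saddle point has O3-H9 at 1.17 Å at the transition state. On this distance, the forecast of 1.20 Å for O3-H9 was 0.03 Å too long, which counts as a hit. The other side of the hydrogen comes next. The structure there shows H9-C9 at 1.44 Å. The forecast of 1.40 Å for H9-C9 was 0.04 Å too short, which counts as a hit. For the carbon-carbon bond I note C6-C1 at 1.55 Å at the reactant end of the path and C6-C1 at 2.22 Å at the transition state.

How far have the bonds come? One convention is needed: by bond order is meant the Wiberg bond order in the IAO basis, by charge the IAO charge, at B3LYP-D3(BJ)/def2-SVP. Then I take the bonds one at a time. O3-H9 has covered 59% of the way to its product bond order at the transition state. H9-C9 has covered 61% of the way to its product bond order. C6-C1 has covered 62% of the way to its product bond order. I also note that on average the three forming and breaking bonds stand at 61% of their change in bond order. As to where the saddle point lies on the path, the blind forecast that the transition state would be late holds: the transition state is late.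

The motion at the saddle point is my next question. The structure has a single imaginary frequency of 1196i cm-1. Of the stretching of the three forming and breaking bonds in the imaginary mode, H9-C9 makes up 53%, and of the stretching of the three forming and breaking bonds in the imaginary mode, C6-C1 makes up 1%.

Energy is left. I state the convention once: unless something else is named, an energy here is an electronic energy at ωB97M-V/def2-TZVP on geometries from B3LYP-D3(BJ)/def2-SVP in the gas phase, and a barrier is counted from the minimum at the reactant end of the path. The two ends of the path are separated by a 36.5 kcal/mol reaction energy in electronic energy between the minima at the two ends of the path at ωB97M-V/def2-TZVP//B3LYP-D3(BJ)/def2-SVP in the gas phase. How high is the climb? I go through the levels. One gives a barrier of 55.0 kcal/mol in electronic energy above the minimum at the reactant end of the path at B3LYP-D3(BJ)/def2-SVP in the gas phase. Another gives a barrier of 59.0 kcal/mol in electronic energy above the minimum at the reactant end of the path at M06-2X/def2-TZVP//B3LYP-D3(BJ)/def2-SVP in the gas phase. The one I commit to is a barrier of 61.4 kcal/mol in electronic energy above the minimum at the reactant end of the path at ωB97M-V/def2-TZVP//B3LYP-D3(BJ)/def2-SVP in the gas phase. For that quantity, the blind forecast of 62.0 kcal/mol for the barrier in electronic energy above the minimum at the reactant end of the path at ωB97M-V/def2-TZVP//B3LYP-D3(BJ)/def2-SVP in the gas phase was 0.6 kcal/mol too high, which counts as a hit.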